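I begin at the reactant end, where every bond is still as drawn. The reaction is `[CH:2]#[N+:7][CH2-:3].CC(C)(C)OC(=O)[C:1](C)=[CH2:4]>>CC(C)(C)OC(=O)[C@@:1]1(C)[CH:2]=[N:7][CH2:3][CH2:4]1`.

I take the left partner. C2 holds one hydrogen and is joined to N7 by a triple bond. N7 carries the formal plus charge. C3 is a methylene end, bonded to N7, and it carries the formal minus charge. C2, N7 and C3 form a chain of three heavy atoms, with a carbon at each end.

I take the right partner. C1 and C4 share the double bond. C4 is a bare methylene end. C1 holds a methyl group and the tert-butyl ester group.

The step drawn here, read from left to right, is a 1,3-dipolar cycloaddition of a nitrile ylide to an alkene.

Now I follow the atoms across the arrow. C2 ends up bonded to C1. C3 ends up bonded to C4. So two bonds form, C2-C1 and C3-C4. C1-C4 drops to a single bond. On the right, C2 and N7 are joined by a double bond, and N7 and C3 carry no formal charge. The product drawing holds a five-membered ring with one nitrogen in it. The ester group and the methyl group both stay on C1, and C1 is now a stereocentre.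

The map of the atoms is done. Three matters stay open for me: where the transition state lies, how high it stands, and what the two new bonds look like along the path.

I fix my terms. Energies are given in electronic energy at B3LYP-D3(BJ)/def2-SVP in the gas phase and a barrier is counted from the complex of the two partners, unless something else is named. Charges are IAO charges and bond orders are Wiberg bond orders in the IAO basis.

I look at C2-C1 and C3-C4 on the climb. 25% into the stretch of the path in which the bonds change, the electronic energy at B3LYP-D3(BJ)/def2-SVP in the gas phase stands at 7.4 kcal/mol above the complex of the two partners; C2-C1 is 2.58 Å long (bond order 0.12), C3-C4 is 2.46 Å long (0.19).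

Where does the transition state lie? The transition state comes at 32% of the stretch of the path in which the bonds change.

How early or late is it, going by the two forming bonds? Early or late is judged here by the bond orders: on average the two forming bonds have come 23% of their way at the transition state (early under 40%, late over 60%), which makes it early; the place on the way, in per cent of the stretch, is a second measure.

How high is the pass? The step has a barrier that comes to 8.0 kcal/mol in electronic energy above the complex of the two partners at B3LYP-D3(BJ)/def2-SVP in the gas phase. Beside it stands a barrier that comes to 9.3 kcal/mol in electronic energy above the complex of the two partners at ωB97M-V/def2-TZVP//B3LYP-D3(BJ)/def2-SVP in the gas phase.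

The path runs in one stage.

I go on along the path and look once more at C2-C1 and C3-C4. 99% into the stretch of the path in which the bonds change, the electronic energy at B3LYP-D3(BJ)/def2-SVP in the gas phase stands at 52.6 kcal/mol below the complex of the two partners; C2-C1 is 1.70 Å long (bond order 0.87), C3-C4 is 1.58 Å long (0.98).

The path goes on beyond the point at 99% of that stretch: the energy there is still 8.4 kcal/mol above the minimum at the product end of the path. The step carries a reaction energy that comes to -61.0 kcal/mol in electronic energy between the minima at the two ends of the path at B3LYP-D3(BJ)/def2-SVP in the gas phase. For steps of this kind the more reliable ωB97M-V/def2-TZVP puts the reaction energy about 8 kcal/mol lower than B3LYP-D3(BJ)/def2-SVP does, which would make it about -69 kcal/mol for this step.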